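I look at the reactant before anything else: `COC(=O)[CH2:8][C:3]1([Se@:2](C)=[O:6])CCC1`. C8 carries the ester group and H8. C3 is its neighbour and carries Se2. Se2 bears a methyl group and O6. The ring in this molecule has four carbons. C3 is one of those carbons, so it has no hydrogen of its own.

I write out the whole step: `COC(=O)[CH2:8][C:3]1([Se@:2](C)=[O:6])CCC1>>COC(=O)[CH:8]=[C:3]1CCC1.C[Se:2][OH:6]`. The step drawn here, read from left to right, is a selenoxide syn elimination.

Now the bookkeeping. H8-O6 forms. H8-C8 breaks. C3-Se2 breaks. C8-C3 rises to a double bond, and Se2-O6 drops to a single bond. So Se2 and O6 leave as one fragment, with the former H8 on O6. The other fragment keeps the ring and the ester group.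

One note on terms: the bond orders are of Wiberg's kind, in the IAO basis and the charges are IAO charges, at B3LYP-D3(BJ)/def2-SVP.

What would one expect from the structures alone? The forecaster reasoned that H8 should be acidic, since C8 bears the ester group. It reasoned that the ester carbonyl would take up negative character at C8. It also reasoned that the bond from selenium to a fully substituted ring carbon would be weak. The forecaster concluded that these features should make the step easier, and it guessed a figure for the barrier. It pictured H8 midway between C8 and O6. The forecaster guessed one and the same length for H8-C8 and H8-O6. The forecaster argued that a stretched H8-C8 bond would lose bond order faster than an H8-O6 bond of that length would gain it. It concluded that H8-C8 would be further along than H8-O6.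

So to the saddle point. The optimised structure has H8-O6 at 1.25 Å and H8-C8 at 1.37 Å and C3-Se2 at 2.31 Å at the transition state. The forecast of 1.32 Å for H8-O6 turned out 0.07 Å too long, which counts as a hit. On the carbon side, the forecast of 1.32 Å for H8-C8 turned out 0.05 Å too short, which counts as a hit.

How far has each bond come? H8-O6 has made 49% of its change in bond order. H8-C8 has made 51% of its change in bond order. The blind forecast that H8-C8 would be further along than H8-O6 at the transition state does not hold: at the transition state, H8-C8 and H8-O6 are about equally far along. Along the path H8-C8 and H8-O6 change together.

Now the carbon-selenium bond. C3-Se2 has made 28% of its change in bond order at the transition state. At the transition state, H8-C8 is further along than C3-Se2.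

And the new double bond? Between C8 and C3 I find a bond order of 1.20 for C8-C3 at the transition state. The dihedral across that bond shows an angle H8-C8-C3-Se2 of 9° at the transition state. The ester group has its carbonyl turned s-cis to the forming C8-C3 double bond at the transition state.

Where does the whole event stand? The three forming and breaking bonds have made 43% of their change in bond order on average at the transition state, and this is a central transition state. The path has a single stage.

I check the selenium and its oxygen next. Se2 carries 1.04 e on Se2 at the reactant end of the path and then 0.79 e on Se2 at the transition state. O6 carries -0.86 e on O6 at the reactant end of the path and then -0.72 e on O6 at the transition state.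

How high is the climb? I settle the convention: here the level is ωB97M-V/def2-TZVP//B3LYP-D3(BJ)/def2-SVP in the gas phase, energies are told in electronic energy with zero-point energy and a barrier is measured from the minimum at the reactant end of the path, save where something else is named. The calculation gives a 12.5 kcal/mol barrier in electronic energy with zero-point energy above the minimum at the reactant end of the path at ωB97M-V/def2-TZVP//B3LYP-D3(BJ)/def2-SVP in the gas phase. The blind forecast of 16.0 kcal/mol for the barrier in electronic energy with zero-point energy above the minimum at the reactant end of the path at ωB97M-V/def2-TZVP//B3LYP-D3(BJ)/def2-SVP in the gas phase turned out 3.5 kcal/mol too high.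

Where does the step end? It closes with a reaction energy that comes to -8.3 kcal/mol in electronic energy with zero-point energy between the minima at the two ends of the path at ωB97M-V/def2-TZVP//B3LYP-D3(BJ)/def2-SVP in the gas phase.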